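One ring position changes across this series, and six groups are tried there: methoxy, methyl, cyclopropyl, nitro, bromo and trifluoromethyl. The rest of the molecule stays the same from member to member: a five-membered ring fused to a six-membered ring, a fluorine on the six-membered ring right beside the varied group, and a carboxylate on the five-membered ring. The methoxy member can stand for the skeleton: `COc1c[c:2]2c(cc1F)[c:1]([C:7](=[O:3])[O-:6])[n:4][o:9]2`.

What does the reaction do to this skeleton? For the methoxy member it is drawn as `COc1c[c:2]2c(cc1F)[c:1]([C:7](=[O:3])[O-:6])[n:4][o:9]2>>COc1c[c:2]([O-:9])c([C:1]#[N:4])cc1F.[C:7](=[O:3])=[O:6]`. The labels are the same in all six members. C1 is the ring carbon that carries the carboxylate carbon C7, and C7 bears O3 and O6. The five-membered ring runs from C1 through N4 and O9 to C2, and on through the unlabelled fusion carbon back to C1. Two bonds break: C7-C1 and N4-O9. C7-C1 is lost and carbon dioxide leaves; N4-O9 breaks and the five-membered ring opens. O6-C7 rises to a double bond. C1-N4 rises to a triple bond, and a cyano group now stands on the six-membered ring, beside C2, whose oxygen O9 bears the negative charge.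

Where does the varied group sit relative to these atoms? It stands on the six-membered ring, separated from C2 by one ring carbon bearing hydrogen, and opposite the fusion carbon that is bound to C1. It touches none of the atoms that lose a bond. As drawn, the members fall into groups by the atom that joins the group to the ring: carbon in methyl, cyclopropyl and trifluoromethyl, oxygen in methoxy, nitrogen in nitro, and the bromine atom itself in bromo.

How high is the barrier to this cleavage in each member? Unless something else is named, an energy here is an electronic energy at ωB97M-V/def2-TZVP on geometries from B3LYP-D3(BJ)/ma-def2-SVP (with p functions on hydrogen) in a conductor-like polarizable continuum model of acetonitrile and a barrier is counted from the reactant at its lowest located minimum; the geometries were optimised in that medium too. In the calculation, the barrier in electronic energy above the reactant at its lowest located minimum at ωB97M-V/def2-TZVP//B3LYP-D3(BJ)/ma-def2-SVP (with p functions on hydrogen) in a conductor-like polarizable continuum model of acetonitrile for the methoxy member, 28.7 kcal/mol, and that for the methyl member, 29.5 kcal/mol, are about the same. The cyclopropyl and nitro members make the next pair: the barrier in electronic energy above the reactant at its lowest located minimum at ωB97M-V/def2-TZVP//B3LYP-D3(BJ)/ma-def2-SVP (with p functions on hydrogen) in a conductor-like polarizable continuum model of acetonitrile for the nitro member, 27.5 kcal/mol, is lower than that for the cyclopropyl member, 29.4 kcal/mol. Bromo and trifluoromethyl form the remaining pair: the barrier in electronic energy above the reactant at its lowest located minimum at ωB97M-V/def2-TZVP//B3LYP-D3(BJ)/ma-def2-SVP (with p functions on hydrogen) in a conductor-like polarizable continuum model of acetonitrile for the bromo member, 28.1 kcal/mol, and that for the trifluoromethyl member, 28.3 kcal/mol, are about the same. Across the members, the computed values span a range of 2.0 kcal/mol between the lowest and the highest value of the barrier in electronic energy above the reactant at its lowest located minimum at ωB97M-V/def2-TZVP//B3LYP-D3(BJ)/ma-def2-SVP (with p functions on hydrogen) in a conductor-like polarizable continuum model of acetonitrile in the series.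

How far has the reaction come at the saddle point? Charges are IAO charges and bond orders are Wiberg bond orders in the IAO basis, at B3LYP-D3(BJ)/ma-def2-SVP (with p functions on hydrogen). The transition state is central in all six members. On average the two breaking bonds stand at 56% of their change in bond order at the transition state of the methoxy member. On average the two breaking bonds stand at 55% of their change in bond order at the transition state of the nitro member. Which of the two breaking bonds has gone further? N4-O9 is further along than C7-C1 at the transition state of the methoxy member, and at the transition state of the nitro member, N4-O9 is further along than C7-C1. How evenly do the two bonds change? The calculation assigns a synchronicity of 0.81 at the transition state of the methoxy member and a synchronicity of 0.82 at the transition state of the nitro member.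

Which quantity moves with the barrier from one member to the next? Take the ring bond that opens. The optimised structures have an N4-O9 distance of 2.06 Å at the transition state of the nitro member, an N4-O9 distance of 2.08 Å at the transition state of the trifluoromethyl member and an N4-O9 distance of 2.09 Å at the transition state of the bromo member. Three further structures show an N4-O9 distance of 2.12 Å at the transition state of the methoxy member, an N4-O9 distance of 2.12 Å at the transition state of the methyl member and an N4-O9 distance of 2.12 Å at the transition state of the cyclopropyl member. Does the N4-O9 distance at the transition state go with the barrier?

Among the six members, in every pair that differs in both, the lower barrier in electronic energy above the reactant at its lowest located minimum at ωB97M-V/def2-TZVP//B3LYP-D3(BJ)/ma-def2-SVP (with p functions on hydrogen) in a conductor-like polarizable continuum model of acetonitrile goes with the shorter N4-O9 distance at the transition state; in two further pairs the barrier differs though that distance does not.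

O9 ends as the negatively charged oxygen of the product drawn above. What charge does it hold at the transition state in each member? Computed values on this atom include a charge of -0.49 e on O9 at the transition state of the nitro member, a charge of -0.50 e on O9 at the transition state of the trifluoromethyl member and a charge of -0.50 e on O9 at the transition state of the bromo member. The three further members have a charge of -0.52 e on O9 at the transition state of the methoxy member, a charge of -0.52 e on O9 at the transition state of the methyl member and a charge of -0.53 e on O9 at the transition state of the cyclopropyl member. Does the charge on O9 at the transition state go with the barrier?

Among the six members, in every pair that differs in both, the lower barrier in electronic energy above the reactant at its lowest located minimum at ωB97M-V/def2-TZVP//B3LYP-D3(BJ)/ma-def2-SVP (with p functions on hydrogen) in a conductor-like polarizable continuum model of acetonitrile goes with the less negative charge on O9 at the transition state; in two further pairs the barrier differs though that charge does not.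

One quantity remains, the energy of the whole reaction. Start with the groups bound through carbon. The methyl group comes with a reaction energy for the methyl member of -21.2 kcal/mol in electronic energy between the separate, relaxed molecules of the two sides at ωB97M-V/def2-TZVP//B3LYP-D3(BJ)/ma-def2-SVP (with p functions on hydrogen) in a conductor-like polarizable continuum model of acetonitrile. The cyclopropyl ring, also joined through carbon, has a reaction energy for the cyclopropyl member of -21.4 kcal/mol in electronic energy between the separate, relaxed molecules of the two sides at ωB97M-V/def2-TZVP//B3LYP-D3(BJ)/ma-def2-SVP (with p functions on hydrogen) in a conductor-like polarizable continuum model of acetonitrile. The third carbon-bound group, with its three fluorines, brings a reaction energy for the trifluoromethyl member of -23.5 kcal/mol in electronic energy between the separate, relaxed molecules of the two sides at ωB97M-V/def2-TZVP//B3LYP-D3(BJ)/ma-def2-SVP (with p functions on hydrogen) in a conductor-like polarizable continuum model of acetonitrile. Through oxygen, the methoxy group gives a reaction energy for the methoxy member of -22.6 kcal/mol in electronic energy between the separate, relaxed molecules of the two sides at ωB97M-V/def2-TZVP//B3LYP-D3(BJ)/ma-def2-SVP (with p functions on hydrogen) in a conductor-like polarizable continuum model of acetonitrile. Nitrogen is the joining atom in the next case, with a reaction energy for the nitro member of -24.8 kcal/mol in electronic energy between the separate, relaxed molecules of the two sides at ωB97M-V/def2-TZVP//B3LYP-D3(BJ)/ma-def2-SVP (with p functions on hydrogen) in a conductor-like polarizable continuum model of acetonitrile. The bromine atom, bound directly to the ring, comes with a reaction energy for the bromo member of -23.7 kcal/mol in electronic energy between the separate, relaxed molecules of the two sides at ωB97M-V/def2-TZVP//B3LYP-D3(BJ)/ma-def2-SVP (with p functions on hydrogen) in a conductor-like polarizable continuum model of acetonitrile. Does the reaction energy go along with the barrier here?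

Among the six members, in every pair that differs in both, the lower barrier in electronic energy above the reactant at its lowest located minimum at ωB97M-V/def2-TZVP//B3LYP-D3(BJ)/ma-def2-SVP (with p functions on hydrogen) in a conductor-like polarizable continuum model of acetonitrile goes with the lower reaction energy between the separate, relaxed molecules of the two sides.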